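`C/[N:1]=[N+:3](\C)[N-:2]C(=O)C(F)(F)F.C[C:4]#[CH:8]>>C[N:1]1[N:3](C)[N:2](C(=O)C(F)(F)F)[C:4](C)=[CH:8]1`

`CC[N-:2]/[N+:3](C)=[N:1]/C.C[C:4]#[CH:8]>>CC[N:2]1[N:3](C)[N:1](C)[CH:8]=[C:4]1C`

As drawn, from left to right, either reaction is a 1,3-dipolar cycloaddition of an azimine to an alkyne.

The single change between the two structures is the group on N2, a terminal atom of the azimine chain and one that gains a bond in the reaction: a trifluoroacetyl group in the trifluoroacetyl member, an ethyl group in the ethyl member. N2 is bonded to the carbonyl carbon of the trifluoroacetyl group in the one and to the methylene carbon of the ethyl group in the other. Each azimine is an open chain of three nitrogens, with N3 in the centre carrying a methyl group and the formal positive charge. N1, at the other end, carries a methyl group and is double-bonded to N3. N2 carries the formal negative charge and is singly bonded to N3. The alkyne in both reactions is propyne: C4 bears a methyl group, C8 bears a hydrogen, and a triple bond joins them. Two bonds form, N1-C8 and N2-C4, and no bond breaks as drawn. N1-N3 drops to a single bond, and C8-C4 drops to a double bond. Each product is an uncharged five-membered ring of N1, N3, N2, C4 and C8, with methyl groups on N1, N3 and C4 and a hydrogen on C8.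

Both kinds of energy are computed on one set of geometries, optimised at B3LYP-D3(BJ)/def2-SVP, with the harmonic frequencies from there; all barriers here come from one level, B3LYP-D3(BJ)/def2-SVP, in the gas phase; the zero of both barriers is the separated molecules; gaps of 1.0 kcal/mol or less are left uncalled; for the free energies every molecule counts as an ideal gas at 1 atm and 298.15 K; from two separated molecules a barrier in free energy also counts the free motion that is lost when the two move as one at the saddle point, which the electronic energy leaves out.

In electronic energy one finds a barrier of 6.0 kcal/mol for the trifluoroacetyl member and of 23.6 kcal/mol for the ethyl member: the two lie 17.6 kcal/mol apart, and the trifluoroacetyl member has the lower barrier.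

The trifluoroacetyl member's barrier stands at 19.8 kcal/mol and the ethyl member's at 36.5 kcal/mol in free energy, a gap of 16.7 kcal/mol with the trifluoroacetyl member as the lower.

From electronic energy to free energy the trifluoroacetyl member's barrier moves by +13.8 kcal/mol and the ethyl member's by +12.9 kcal/mol; the gap, the ethyl member's barrier less the trifluoroacetyl member's, goes from +17.6 kcal/mol to +16.7 kcal/mol: a move of 0.9 kcal/mol.

Taking the counted pairs of the class together, 532 pairs of 359 reactions, a barrier's move has a median size of 13.1 kcal/mol, a gap's move one of 0.5 kcal/mol, and eight of ten gaps move by no more than 1.0 kcal/mol; of the 355 pairs whose gap is called in electronic energy, the order in free energy is the same in 315, the reverse in 1 and too close to call in 39; this pair is among those counted.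

Turning to a further pair of the class, the gap in free energy is estimated as the gap in electronic energy, plus or minus 1.0 kcal/mol in eight cases of ten; the barriers themselves move at least twice as far: 13.1 kcal/mol in the median against 0.5 kcal/mol; these numbers leave aside how near the harmonic treatment comes to the truth.

For this pair the gap's move is 0.9 kcal/mol: within the 1.0 kcal/mol that covers eight cases of ten; the pair's order holds: the trifluoroacetyl member has the lower barrier in electronic energy and in free energy.

How often such an estimate holds was counted on some computed cases of the class; for further cases it may hold less often.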